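At the reactant end of the path the two molecules are still separate, and each keeps the bonds of its drawing. The reaction as drawn is `FC(F)(F)[C:4]#[N+:6][S-:9].C/[CH:3]=[N:7]/c1ccccc1>>C[C@@H:3]1[C:4](C(F)(F)F)=[N:6][S:9][N:7]1c1ccccc1`. The left-hand molecule, `FC(F)(F)[C:4]#[N+:6][S-:9]`, is a short chain: a trifluoromethyl group on C4, a triple bond from C4 to N6, and a terminal S9 bonded to N6. Formal charges stand in that chain, plus on N6 and minus on S9. The right-hand molecule, `C/[CH:3]=[N:7]/c1ccccc1`, has a double bond from C3 to N7; C3 carries a methyl group and a hydrogen, and N7 carries a phenyl ring.

As drawn, from left to right, this step is a 1,3-dipolar cycloaddition of a nitrile sulfide to an imine. This way round is computed here as a rival to the other one; whether partners of these two kinds take it in an experiment is not said here.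

The product, `C[C@@H:3]1[C:4](C(F)(F)F)=[N:6][S:9][N:7]1c1ccccc1`, holds a five-membered ring with a phenyl group on a ring nitrogen and the trifluoromethyl group on a ring carbon. Reading the labels round that ring gives C3, C4, N6, S9 and N7. Two bonds form: C4-C3 joins the two carbons, and S9-N7 joins sulfur to the imine nitrogen. C3-N7 drops to a single bond, and C4-N6, triple on the left, is drawn double on the right. The drawing leaves three matters open: the place of the transition state, its height, and the order in which the two new bonds change.

As a convention for what comes, barriers are counted from the complex of the two partners; unless something else is named they are given in electronic energy, in the gas phase, at B3LYP-D3(BJ)/def2-SVP. In the same way, bond orders are Wiberg bond orders in the IAO basis.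

Where on the path does the transition state lie? The transition state comes at 30% of the stretch of the path in which the bonds change. The two forming bonds have made 29% of their change in bond order at the transition state, on average: by that measure (under 40% early, over 60% late) it is early; where it lies on the way, in per cent of the stretch, is another measure. The bonds to look at are C4-C3 and S9-N7: 30% into the stretch of the path in which the bonds change, the electronic energy at B3LYP-D3(BJ)/def2-SVP in the gas phase stands at 13.3 kcal/mol above the complex of the two partners; C4-C3 is 2.10 Å long (bond order 0.35), S9-N7 is 2.76 Å long (0.21).

How high does the path climb? The calculation finds a barrier of 13.3 kcal/mol in electronic energy above the complex of the two partners at B3LYP-D3(BJ)/def2-SVP in the gas phase. Beside it stands a barrier of 18.1 kcal/mol in electronic energy above the complex of the two partners at ωB97M-V/def2-TZVP//B3LYP-D3(BJ)/def2-SVP in the gas phase.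

The path has a single stage. Do C4-C3 and S9-N7 change together, or one after the other? Along the path S9-N7 lags behind C4-C3. C4-C3 reaches half of its change at 36% of the stretch of the path in which the bonds change, and S9-N7 reaches half of its change at 54% of that stretch.

Then the bonds to look at are S9-N7 and C4-C3 once more: 98% into the stretch of the path in which the bonds change, the electronic energy at B3LYP-D3(BJ)/def2-SVP in the gas phase stands at 19.8 kcal/mol below the complex of the two partners; C4-C3 is 1.53 Å long (bond order 0.95), S9-N7 is 1.98 Å long (0.82). The point at 98% of that stretch is not the path's end: its energy stands 6.2 kcal/mol above the minimum at the product end of the path. The calculation gives a reaction energy in electronic energy between the minima at the two ends of the path at B3LYP-D3(BJ)/def2-SVP in the gas phase that comes to -26.0 kcal/mol. With the geometries unchanged, a better level, ωB97M-V/def2-TZVP, gives this step a reaction energy of -38.1 kcal/mol.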